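`O=[C:8]=[C:7](Cl)Cl.[CH:2]#[CH:4]`

Two chlorine atoms sit on C7 of `O=[C:8]=[C:7](Cl)Cl`, and the neighbouring carbon C8 carries a doubly bonded oxygen, so C8 stands between two double bonds. Each of the carbons C2 and C4 of `[CH:2]#[CH:4]`, joined by a triple bond, carries one hydrogen. The product side holds a single molecule, `O=[C:8]1[C:7](Cl)(Cl)[CH:4]=[CH:2]1`. The step drawn here, read from left to right, is a [2+2] cycloaddition of a ketene with an alkyne to a cyclobutenone. The two ends of the alkyne carry the same group, a hydrogen, so only the labels tell C2 from C4, whereas C7 and C8 of the ketene bear different groups. Two bonds form between the partners: C7-C4 joins the carbon bearing the chlorine atoms to one alkyne carbon, and C8-C2 joins the carbon bearing the oxygen to the other. These two bonds close a ring of four carbon atoms. The C7-C8 double bond drops to a single bond, and the C2-C4 triple bond is drawn as a double bond on the product side. No atom leaves either molecule. The geometries, the harmonic frequencies and the energies all come from one level, B3LYP-D3(BJ)/def2-SVP in the gas phase; in this class two molecules become one; both reaction energies are differences between the separate, relaxed molecules of the two sides, product side less reactant side. A correction of +4.2 kcal/mol leads from this step's reaction energy of -56.8 kcal/mol in electronic energy to -52.6 kcal/mol with zero-point energy. Every vibration keeps some energy even at absolute zero, its zero-point energy; two molecules end as one, so free motion has turned into further vibrations, and the product side holds more zero-point energy. Taking every class together, over 22,029 computed steps in which two molecules become one, none larger than 28 non-hydrogen atoms, the corrections centre on a median of +4.5 kcal/mol, with four in five between +3.4 kcal/mol and +5.6 kcal/mol; without a class to go by, the estimate is the electronic reaction energy plus 4.5 kcal/mol, give or take 1.1 kcal/mol. That margin comes from the classes counted, most of them cycloadditions, and holds less often outside them. Counting this class alone, 76 steps give a median correction of +4.0 kcal/mol, four in five between +3.5 kcal/mol and +5.2 kcal/mol; this step lies inside that range. For a further step of the class: add 4.0 kcal/mol to its electronic reaction energy to obtain the one with zero-point energy; margin 1.2 kcal/mol, that range's farthest reach from its median; neither margin says how accurate a reaction energy is at this level: each measures the spread of the correction. For this step the count of molecules alone leads to -52.3 kcal/mol, the calculation to -52.6 kcal/mol: a gap of 0.3 kcal/mol, inside the count's margin of 1.1 kcal/mol. The class's rule, worked likewise: -56.8 kcal/mol plus 4.0 kcal/mol gives -52.8 kcal/mol, 0.2 kcal/mol from the computed -52.6 kcal/mol, inside the class's margin of 1.2 kcal/mol; of the two the class's rule lands nearer.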